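Let us start with what the two paths share. On the board we have the alkyne `C[C:3]#[CH:6]` and the molecule `CC(=O)OC[S:9][OH:1]`, and both paths begin from exactly this pair. In both, O1-H1 breaks, H1 goes to a carbon of the alkyne, and S9 takes the other carbon of the alkyne, all in the same step. O1 stays on sulfur, and the group on the other side of S9, a methylene carbon carrying the acetate oxygen, takes no part in the drawn changes. C3-C6, a triple bond as drawn, is a double bond in both products, and O1-S9 rises from a single to a double bond. Two bonds form and one breaks, whichever way we draw it.

The fork lies in which carbon receives which atom. C3 carries the methyl group, and C6 carries the terminal hydrogen. One path sends sulfur to C3 and H1 to C6: `C[C:3]#[CH:6].CC(=O)OC[S:9][OH:1]>>CC(=O)OC[S@@:9]([C:3](C)=[CH2:6])=[O:1]`. Here C3-S9 and C6-H1 are the new bonds, and C6 ends as a methylene end with two hydrogens. The other path reverses the roles: `C[C:3]#[CH:6].CC(=O)OC[S:9][OH:1]>>CC(=O)OC[S@@:9](/[CH:6]=[CH:3]/C)=[O:1]`. Here C6-S9 and C3-H1 are the new bonds, and each carbon of the double bond carries one hydrogen.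

So we have three questions for the calculation. How far apart are the atoms at each saddle point? How high is each barrier? And what do the two transition states have in common, and where do they part?

Take the path that sends sulfur to C3. Its saddle point shows lengths of 1.38 Å for C6-H1 and 2.40 Å for C3-S9 and 1.21 Å for O1-H1 at the transition state of the sulfur at more substituted carbon path. Now we turn to the path that sends sulfur to C6, and we mind the labels, with the hydrogen now heading for C3. The optimised structure here has lengths of 1.39 Å for C3-H1 and 2.38 Å for C6-S9 and 1.20 Å for O1-H1 at the transition state of the sulfur at less substituted carbon path.

With both geometries on the board, we can ask about heights. Unless something else is named, barriers are counted from the separated molecules and given in electronic energy, in the gas phase, at ωB97M-V/def2-TZVP//B3LYP-D3(BJ)/def2-SVP. Across the fork, from the sulfur at less substituted carbon path to the sulfur at more substituted carbon path the barrier in electronic energy above the separated molecules at ωB97M-V/def2-TZVP//B3LYP-D3(BJ)/def2-SVP in the gas phase goes down by 4.2 kcal/mol, from 23.9 kcal/mol to 19.7 kcal/mol. In the calculation, the sulfur at more substituted carbon path is favoured over the sulfur at less substituted carbon path, of the paths computed.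

What sets the two transition states apart? We begin at the far end of each path, with the two products, which are isomers of each other. The reaction energy in electronic energy between the separate, relaxed molecules of the two sides at ωB97M-V/def2-TZVP//B3LYP-D3(BJ)/def2-SVP in the gas phase on the sulfur at less substituted carbon path, -23.1 kcal/mol, and that on the sulfur at more substituted carbon path, -22.9 kcal/mol, are about the same.

Next we look at how far the bonds have come at each saddle point, and for that we need our measure. By bond order is meant the Wiberg bond order in the IAO basis, at B3LYP-D3(BJ)/def2-SVP. Where does each path stand as a whole? The transition state is central in both paths. Within the hydrogen transfer, how do the breaking bond and the forming bond compare? O1-H1 and C6-H1 are about equally far along at the transition state of the sulfur at more substituted carbon path, and O1-H1 and C3-H1 are about equally far along at the transition state of the sulfur at less substituted carbon path. On the path that sends sulfur to C3, we can also set the sulfur bond beside the breaking bond: O1-H1 and C3-S9 are about equally far along at the transition state of the sulfur at more substituted carbon path. Setting the two saddle points side by side, the two paths are about the same in the O1-H1 distance, the mean share of their change in bond order that the three forming and breaking bonds have made and the synchronicity, all at the transition state.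

What differs between our two drawings is the carbon that receives sulfur: C3 with its methyl group, or C6 with its hydrogen. A second pair of barriers belongs on the board beside the first: the barrier in electronic energy above the separated molecules at B3LYP-D3(BJ)/def2-SVP in the gas phase on the sulfur at less substituted carbon path, 17.7 kcal/mol, is higher than that on the sulfur at more substituted carbon path, 13.6 kcal/mol.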